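Given `COC(=O)[c:6]1[n:4][n:10][cH:11][n:8][n:9]1.C[C:3]#[C:5]CO>>COC(=O)[C@:6]12[N:4]=[N:10][C@H:11]([N:8]=[N:9]1)[C:5](CO)=[C:3]2C`, the bonds C6-C3 and C11-C5 have to be made: which bonds are broken or changed, and what sits at the reacting atoms?

As drawn, from left to right, this step is a Diels-Alder reaction of an azine with an alkyne.

The new bond C6-C3 joins the ring carbon that carries the methyl ester group to the alkyne carbon that carries a methyl group. The new bond C11-C5 joins the ring carbon that carries a hydrogen atom to the alkyne carbon that carries a hydroxymethyl group. Two bonds form, and as drawn no pair of bonded atoms comes apart in this step. On the left side stand two molecules. The first, `COC(=O)[c:6]1[n:4][n:10][cH:11][n:8][n:9]1`, is a six-membered ring of four nitrogen atoms and two carbon atoms, C6 and C11. The second, `C[C:3]#[C:5]CO`, is an open-chain alkyne with its triple bond between C3 and C5. On the right side stands one molecule, `COC(=O)[C@:6]12[N:4]=[N:10][C@H:11]([N:8]=[N:9]1)[C:5](CO)=[C:3]2C`, and every atom of both starting molecules is in it. It is bicyclic, with C6 and C11 as its bridgeheads, and three bridges of two atoms each span them: N4 and N10, N9 and N8, C3 and C5. The C3-C5 triple bond drops to a double bond. In the former ring, C6-N4, C6-N9, N8-C11 and N10-C11 each drop to a single bond, while N9-N8 and N4-N10 each rise to a double bond. C6 and C11 are drawn as stereocentres in the product, each with four single bonds.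

The two reaction energies told here are taken between the separate, relaxed molecules of the two sides, as the product side's energy less the reactant side's; the class is one in which two molecules become one; geometries, harmonic frequencies and energies are all computed at B3LYP-D3(BJ)/def2-SVP in the gas phase; free energies are for ideal gases at 298.15 K, each species at 1 atm; the entropy term of a correction is minus that temperature times the change of entropy, so a loss of entropy gives it a plus sign. A correction of +19.5 kcal/mol leads from this step's reaction energy of -43.1 kcal/mol in electronic energy to -23.6 kcal/mol in free energy. The entropy term alone comes to +17.6 kcal/mol: the product is one molecule where two moved and turned freely, and that motion is now vibration; the rest of the correction, +1.9 kcal/mol, is zero-point energy and thermal enthalpy. Leaving the class aside and counting all 30,148 computed steps in which two molecules become one, none larger than 28 non-hydrogen atoms, the correction has a median of +18.1 kcal/mol, and four in five lie between +16.0 kcal/mol and +19.8 kcal/mol; for a similar step of a class not counted here the rule by the count of molecules says: add 18.1 kcal/mol to its electronic reaction energy; margin 2.1 kcal/mol. That margin comes from the classes counted, most of them cycloadditions, and does not hold for every class: many steps that join two molecules add only about 15 kcal/mol. Within the class, over 182 counted steps, the correction has its median at +17.7 kcal/mol; +15.7 kcal/mol to +19.3 kcal/mol holds four of five; the step told here stands over that range. The reaction energy in free energy of a further step of this class is estimated as its electronic reaction energy plus 17.7 kcal/mol, the margin being 2.0 kcal/mol (that range's widest reach from the median: at least four in five of the counted corrections are inside that margin); what the margin covers is the correction's spread, not the error of a reaction energy. For this step the count of molecules alone leads to -25.0 kcal/mol, the calculation to -23.6 kcal/mol: a gap of 1.4 kcal/mol, inside the count's margin of 2.1 kcal/mol. By the class's rule the estimate is -43.1 kcal/mol plus 17.7 kcal/mol, or -25.4 kcal/mol: a gap of 1.8 kcal/mol to the computed -23.6 kcal/mol, inside that rule's margin of 2.0 kcal/mol; of the two the rule by the count of molecules lands nearer; a step beyond the end of the class's range that lies nearer the median can still lie inside the class's margin, which is that range's longer side.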